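"Which number do I quote as the barrier of this step?"

Let us take it slowly, and start with the structures: `C[Si](C)(C)O[CH2:7][C:6][O:2]C>>C[Si](C)(C)O/[CH:7]=[CH:6]\[O:2]C`. On the left, C6 carries the methoxy group through O2 and is joined to C7. C7 bears the trimethylsilyloxy group, H7 and one further hydrogen. On the right, the former H7 sits on C6. In going across, H7-C6 forms, H7-C7 breaks, and C7-C6 rises to a double bond. The step drawn here, read from left to right, is a 1,2-shift of hydrogen in a singlet carbene.

So, two questions. How high is the climb from left to right, and what happens to that height when we quote another kind of energy? And what does another level of theory give on the same geometries?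

Any number needs a convention: what follows is electronic energy at ωB97M-V/def2-TZVP on geometries from B3LYP-D3(BJ)/def2-SVP in the gas phase wherever nothing else is named, with each barrier counted from the reactant at its lowest located minimum. For this saddle point the calculation finds a barrier in electronic energy above the reactant at its lowest located minimum at ωB97M-V/def2-TZVP//B3LYP-D3(BJ)/def2-SVP in the gas phase that comes to 15.4 kcal/mol.

Now walk through the kinds of energy. Put in the zero-point energy and the calculation has a barrier in electronic energy with zero-point energy above the reactant at its lowest located minimum at ωB97M-V/def2-TZVP//B3LYP-D3(BJ)/def2-SVP in the gas phase that comes to 13.3 kcal/mol. Enthalpy brings a barrier in enthalpy above the reactant at its lowest located minimum at ωB97M-V/def2-TZVP//B3LYP-D3(BJ)/def2-SVP in the gas phase that comes to 13.0 kcal/mol.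

The quantity that enters the rate of a step is the gap between the saddle point and the reactant with thermal motion and entropy counted in. Its plain form comes out as a barrier in free energy (harmonic, 1 atm) above the reactant at its lowest located minimum at ωB97M-V/def2-TZVP//B3LYP-D3(BJ)/def2-SVP in the gas phase that comes to 13.5 kcal/mol. The other standard state brings a barrier in free energy (harmonic, 1 M) above the reactant at its lowest located minimum at ωB97M-V/def2-TZVP//B3LYP-D3(BJ)/def2-SVP in the gas phase that comes to 13.5 kcal/mol. Treating the low modes differently yields a barrier in free energy (low modes after Grimme, 1 atm) above the reactant at its lowest located minimum at ωB97M-V/def2-TZVP//B3LYP-D3(BJ)/def2-SVP in the gas phase that comes to 13.5 kcal/mol. That same treatment at the other standard state yields a barrier in free energy (low modes after Grimme, 1 M) above the reactant at its lowest located minimum at ωB97M-V/def2-TZVP//B3LYP-D3(BJ)/def2-SVP in the gas phase that comes to 13.5 kcal/mol.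

Next, keep the geometries and change the level. The barrier in electronic energy above the reactant at its lowest located minimum in the gas phase, always with the saddle point and the minima on both sides as optimised at B3LYP-D3(BJ)/def2-SVP, comes to 14.5 kcal/mol at B3LYP-D3(BJ)/def2-SVP, 15.3 kcal/mol at M06-2X/6-311+G(d,p), 12.1 kcal/mol at PBE0-D3(BJ)/def2-SVP, 13.0 kcal/mol at PBE0-D3(BJ)/def2-TZVP and 15.4 kcal/mol at ωB97M-V/def2-TZVP.

Each level can also be held against the one that supplied the geometries. Set against B3LYP-D3(BJ)/def2-SVP, M06-2X/6-311+G(d,p)//B3LYP-D3(BJ)/def2-SVP moves the barrier, counted from the reactant at its lowest located minimum, by 0.8 kcal/mol, which counts as about the same, both in electronic energy in the gas phase. Two further comparisons remain. Set against B3LYP-D3(BJ)/def2-SVP, PBE0-D3(BJ)/def2-SVP//B3LYP-D3(BJ)/def2-SVP lowers the barrier, counted from the reactant at its lowest located minimum, by 2.4 kcal/mol, both in electronic energy in the gas phase. Set against B3LYP-D3(BJ)/def2-SVP, PBE0-D3(BJ)/def2-TZVP//B3LYP-D3(BJ)/def2-SVP lowers the barrier, counted from the reactant at its lowest located minimum, by 1.5 kcal/mol, both in electronic energy in the gas phase.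

Finally, where does the step lead? The path shows a -50.1 kcal/mol reaction energy in electronic energy between the minima at the two ends of the path at B3LYP-D3(BJ)/def2-SVP in the gas phase. It also shows a -47.0 kcal/mol reaction energy in electronic energy between the minima at the two ends of the path at ωB97M-V/def2-TZVP//B3LYP-D3(BJ)/def2-SVP in the gas phase.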